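`CC/[CH:1]=[CH:3]/[CH:8]=[O:7].CC(C)O[CH:2]=[CH2:4]`

C1, the far end of the carbon-carbon double bond in the aldehyde, carries an ethyl group. C3 links it to C8, the aldehyde carbon, and C8 carries the oxygen O7. In the partner, C2 carries an isopropoxy group through its oxygen, and C4 is a bare methylene end. Drawn with labels, the step is `CC/[CH:1]=[CH:3]/[CH:8]=[O:7].CC(C)O[CH:2]=[CH2:4]>>CC[C@@H:1]1[CH:3]=[CH:8][O:7][C@@H:2](OC(C)C)[CH2:4]1`.

The step drawn here, read from left to right, is a hetero-Diels-Alder reaction of a heterodiene with an alkene.

Two bonds form, C1-C4 and O7-C2, and a six-membered ring closes. C1-C3, C8-O7 and C4-C2 each drop to a single bond, and C3-C8 rises to a double bond. The saddle point studied here is the exo one.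

From these structures one would expect the isopropoxy group to make C4 the nucleophilic end. The forecaster thought that C1 and O7 would be the electrophilic ends, but was mistaken about O7, since the carbonyl oxygen is the electron-rich end of the heterodiene. It reasoned that charge flowing from the vinyl ether toward the aldehyde would lower the barrier. The forecaster reasoned that two pi bonds would give way to two sigma bonds, so the step should release energy. It argued that the strong carbonyl pi bond should hold that release down.

Energies are given in electronic energy at ωB97M-V/def2-TZVP//B3LYP-D3(BJ)/def2-SVP in the gas phase and a barrier is counted from the separated molecules, unless something else is named. For this saddle point the calculation arrives at a barrier that comes to 18.3 kcal/mol in electronic energy above the separated molecules at ωB97M-V/def2-TZVP//B3LYP-D3(BJ)/def2-SVP in the gas phase. The blind forecast of 25.0 kcal/mol for the barrier in electronic energy above the separated molecules at ωB97M-V/def2-TZVP//B3LYP-D3(BJ)/def2-SVP in the gas phase lies 6.7 kcal/mol over the calculated value.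

From where is the count started? Two starting points are on offer here: the separated molecules and the complex that the two partners form. The same saddle point has a barrier that comes to 22.0 kcal/mol in electronic energy above the complex of the two partners at ωB97M-V/def2-TZVP//B3LYP-D3(BJ)/def2-SVP in the gas phase. Counted from the complex of the two partners the barrier in electronic energy at B3LYP-D3(BJ)/def2-SVP in the gas phase is 6.2 kcal/mol higher than counted from the separated molecules. Keep basis-set superposition in mind: with a double-zeta basis, partners that sit close use each other's basis functions, so the complex and the saddle point both come out a few kcal/mol too low relative to the separated molecules.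

Now keep the structures and change the method. What do the other levels give? One set of structures, the saddle point and the minima on both sides as optimised at B3LYP-D3(BJ)/def2-SVP, gives a barrier in electronic energy above the separated molecules in the gas phase of 11.3 kcal/mol at B3LYP-D3(BJ)/def2-SVP, 17.1 kcal/mol at M06-2X/6-311+G(d,p), 9.9 kcal/mol at PBE0-D3(BJ)/def2-SVP, 13.6 kcal/mol at PBE0-D3(BJ)/def2-TZVP and 18.3 kcal/mol at ωB97M-V/def2-TZVP. The gaps between these values come out one by one. With B3LYP-D3(BJ)/def2-SVP as the reference, M06-2X/6-311+G(d,p)//B3LYP-D3(BJ)/def2-SVP gives a barrier, counted from the separated molecules, that is 5.8 kcal/mol higher, in electronic energy in the gas phase. Next, with B3LYP-D3(BJ)/def2-SVP as the reference, PBE0-D3(BJ)/def2-SVP//B3LYP-D3(BJ)/def2-SVP gives a barrier, counted from the separated molecules, that is 1.4 kcal/mol lower, in electronic energy in the gas phase. Finally, with B3LYP-D3(BJ)/def2-SVP as the reference, PBE0-D3(BJ)/def2-TZVP//B3LYP-D3(BJ)/def2-SVP gives a barrier, counted from the separated molecules, that is 2.3 kcal/mol higher, in electronic energy in the gas phase.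

That leaves where the step leads, which is the closed ring with its new enol ether unit. The step has a -32.7 kcal/mol reaction energy in electronic energy between the separate, relaxed molecules of the two sides at ωB97M-V/def2-TZVP//B3LYP-D3(BJ)/def2-SVP in the gas phase. The blind forecast of -20.0 kcal/mol for the reaction energy in electronic energy between the separate, relaxed molecules of the two sides at ωB97M-V/def2-TZVP//B3LYP-D3(BJ)/def2-SVP in the gas phase lies 12.7 kcal/mol over the calculated value. The path has a -28.9 kcal/mol reaction energy in electronic energy between the minima at the two ends of the path at ωB97M-V/def2-TZVP//B3LYP-D3(BJ)/def2-SVP in the gas phase. It also has a -25.9 kcal/mol reaction energy in electronic energy between the minima at the two ends of the path at B3LYP-D3(BJ)/def2-SVP in the gas phase.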